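The question is what happens when `N#Cc1cccc(C#[N+][O-])c1` and `CC#CCO` join into a new ring: which bonds does each of the two possible orientations make, and what barrier does each have?

Both paths share the same two molecules, the same reacting atoms and the same kind of ring. In the labelled form `N#Cc1cccc([C:8]#[N+:9][O-:7])c1`, a benzene ring that also bears a cyano group holds C8; C8 is joined to N9, which carries the formal plus charge, and N9 is joined to O7, which carries the formal minus charge. In `C[C:6]#[C:5]CO`, C6 bears the methyl group, C5 bears the hydroxymethyl group, and a triple bond joins C6 to C5. Each path makes two new bonds, one to C8 and one to O7, and each closes a five-membered ring of C8, N9, O7, C5 and C6. The formal charges are gone in both products. C8-N9 and C5-C6 stand as triple bonds in the drawing of the starting molecules and as ring bonds in the drawing of either product.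

The fork lies in which carbon goes where. Path 2 is `N#Cc1cccc([C:8]#[N+:9][O-:7])c1.C[C:6]#[C:5]CO>>C[c:6]1[o:7][n:9][c:8](-c2cccc(C#N)c2)[c:5]1CO`: C8-C5 forms and O7-C6 forms, and the product carries the methyl group on the ring carbon bonded to oxygen, with the hydroxymethyl group on the carbon bonded to C8. Path 1 is `N#Cc1cccc([C:8]#[N+:9][O-:7])c1.C[C:6]#[C:5]CO>>C[c:6]1[c:8](-c2cccc(C#N)c2)[n:9][o:7][c:5]1CO`: C8-C6 forms and O7-C5 forms, and the two groups have traded places, the hydroxymethyl group now on the carbon bonded to oxygen and the methyl group on the carbon bonded to C8.

Bond orders enter below, and the bond orders are of Wiberg's kind, in the IAO basis, at B3LYP-D3(BJ)/def2-SVP. Three things are open. How long are the forming bonds at each transition state, and how far have they come? What barrier does each path have? Does anything set the two transition states apart?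

Take path 2. At its transition state the reacting atoms C8, N9, O7, C6 and C5 form a ring of five atoms. The optimised structure has C8-C5 at 2.28 Å and O7-C6 at 2.29 Å at the transition state of path 2, with a synchronicity of 0.89 at the transition state of path 2. As for progress, the two forming bonds have made 19% of their change in bond order on average at the transition state of path 2.

In path 1 the reacting atoms again form a ring of five atoms, now with C6 bonding to C8 and C5 bonding to O7. The saddle point there shows C8-C6 at 2.21 Å and O7-C5 at 2.39 Å at the transition state of path 1, with a synchronicity of 0.84 at the transition state of path 1. For these two bonds, the two forming bonds have made 20% of their change in bond order on average at the transition state of path 1.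

Next comes the height of each path. Unless something else is named, barriers are counted from the separated molecules and given in electronic energy, in the gas phase, at ωB97M-V/def2-TZVP//B3LYP-D3(BJ)/def2-SVP. Set side by side, the barrier in electronic energy above the separated molecules at ωB97M-V/def2-TZVP//B3LYP-D3(BJ)/def2-SVP in the gas phase on path 1, 13.7 kcal/mol, and that on path 2, 13.8 kcal/mol, are about the same. As a gap, the barrier in electronic energy above the separated molecules at ωB97M-V/def2-TZVP//B3LYP-D3(BJ)/def2-SVP in the gas phase of path 2 and that of path 1 lie 0.1 kcal/mol apart, which counts as about the same. Does that give a verdict on the orientation? Path 1 and path 2 lie too close to name a winner.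

What, then, sets the two transition states apart? On the forming bonds, the mean share of their change in bond order that the two forming bonds have made at the transition state of path 1, 20%, and that at the transition state of path 2, 19%, are about the same. On their place along the path, the transition state is early in both paths. The two products differ in where the groups stand on the ring, and for them the reaction energy in electronic energy between the separate, relaxed molecules of the two sides at ωB97M-V/def2-TZVP//B3LYP-D3(BJ)/def2-SVP in the gas phase on path 2, -87.4 kcal/mol, is lower than that on path 1, -84.1 kcal/mol. And the barriers at the level of the geometries? The barrier in electronic energy above the separated molecules at B3LYP-D3(BJ)/def2-SVP in the gas phase on path 1, 9.0 kcal/mol, and that on path 2, 8.1 kcal/mol, are about the same.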